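`C[Si](C)(C)/[C:3](=[CH:8]/[C:9](C)=[N:1]/C)[CH3:5]>>C[Si](C)(C)[C:3](/[CH:8]=[C:9](/C)[NH:1]C)=[CH2:5]`

`C/[N:1]=[C:9](C)/[CH:8]=[C:3](/c1ccc(F)cc1)[CH3:5]>>C[NH:1]/[C:9](C)=[CH:8]\[C:3](c1ccc(F)cc1)=[CH2:5]`

As drawn, from left to right, either reaction is a [1,5] sigmatropic shift of hydrogen from a methyl group, cis to the imine carbon and facing the lone pair of nitrogen, to the nitrogen of a 1-azadiene, giving a dienamine.

What stays the same in the trimethylsilyl member and the 4-fluorophenyl member is an open chain running from N1 through C9 and C8 to C3 and C5, with a double bond between N1 and C9 and another between C8 and C3. N1 and C9 each bear a methyl group, C8 bears one hydrogen, and C5 is the carbon of a methyl group, with H5 among its three hydrogens. In both reactions H5-N1 forms and H5-C5 breaks. In the same step C5-C3 rises to a double bond, C3-C8 drops to a single bond, C8-C9 rises to a double bond and C9-N1 drops to a single bond. The one group that is changed sits on C3, the atom next to C5, from which H5 departs. In the trimethylsilyl member C3 is bonded to the silicon atom of that group. In the 4-fluorophenyl member C3 is bonded to a carbon of a benzene ring, with fluorine at the para position to that carbon. Each product is a dienamine in which N1 bears the former H5 beside its methyl group and C5 is a methylene end.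

One set of geometries, from B3LYP-D3(BJ)/def2-SVP, serves both kinds of energy, and the harmonic frequencies come from there too; every barrier below is computed at B3LYP-D3(BJ)/def2-SVP in the gas phase; at 1.0 kcal/mol or less a gap counts as too close to call; the two barriers have the same kind of zero: the reactant at its lowest located minimum; a free energy here means 298.15 K and an ideal gas at 1 atm for every molecule. In electronic energy one finds a barrier of 23.2 kcal/mol for the trimethylsilyl member and of 23.4 kcal/mol for the 4-fluorophenyl member; at 0.2 kcal/mol apart the two are too close to call. In free energy the calculation gives 21.4 kcal/mol for the trimethylsilyl member and 22.6 kcal/mol for the 4-fluorophenyl member; the gap is 1.2 kcal/mol, and the lower barrier is the trimethylsilyl member's. The change from electronic energy to free energy moves the trimethylsilyl member's barrier by -1.8 kcal/mol and the 4-fluorophenyl member's by -0.8 kcal/mol: the gap (the 4-fluorophenyl member's barrier less the trimethylsilyl member's) goes from +0.2 kcal/mol to +1.2 kcal/mol and so moves by 1.0 kcal/mol. With 97 pairs of 87 reactions of this class counted, barriers move by 1.8 kcal/mol in the median, gaps by 0.3 kcal/mol, each taken without its sign; in eight of ten pairs the gap moves by 0.7 kcal/mol at most; among the 61 pairs with a called gap in electronic energy the order is the same in free energy for 59, the other way round for none and too close to call for 2; this pair is one of those counted. When a further pair of the class is taken up, the gap in electronic energy stands for the gap in free energy, give or take 0.7 kcal/mol in eight cases of ten; against a gap's 0.3 kcal/mol, a barrier's own median move is 1.8 kcal/mol: twice as much or more; what is counted is what the change of the kind of energy does to a pair's gap, not the error of the harmonic treatment. Here the gap moves by 1.0 kcal/mol, which is beyond the allowance of 0.7 kcal/mol; too close to call in electronic energy, the pair's order is called in free energy: the trimethylsilyl member has the lower barrier.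

How often such an estimate holds was counted on some computed cases of the class; for further cases it may hold less often.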